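The bromo member: `Br[C:5]([CH:8]=[CH2:7])=[CH2:9].FC[CH:3]=[O:6]>>FC[C@@H:3]1[CH2:7][CH:8]=[C:5](Br)[CH2:9][O:6]1`. The trifluoromethyl member: `FC(F)(F)[C:5]([CH:8]=[CH2:7])=[CH2:9].FC[CH:3]=[O:6]>>FC[C@@H:3]1[CH2:7][CH:8]=[C:5](C(F)(F)F)[CH2:9][O:6]1`. One class holds both reactions shown: taken from left to right as drawn, either one is a hetero-Diels-Alder reaction of a diene with a heterodienophile.

One swap, on C5: a bromine atom in the bromo member, a trifluoromethyl group in the trifluoromethyl member. Left-hand side, both members: a diene with its chain running C9, C5, C8, C7 and double bonds at C5-C9 and C7-C8, plus an aldehyde whose carbonyl is C3-O6, with a fluorinated methyl group on C3. Right-hand side, both members: one molecule, a six-membered ring of O6, C3, C7, C8, C5 and C9. New on the right: C7-C3 and C9-O6, the two bonds that form. Nothing is cut outright, but C3-O6 drops to a single bond, C7-C8 drops to a single bond, C5-C9 drops to a single bond, and C8-C5 rises to a double bond.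

The swapped group sits on C5 on both sides. On the left, C5 is an atom whose own bonds change, and it is next to C9, one end of a new bond. On the right, the group is on a ring carbon of the double bond C8-C5, with C9 next to it; C3 and C7 are further off.

What is compared throughout is the electronic reaction energy in the gas phase; the four numbers rest on the structures optimised at B3LYP-D3(BJ)/def2-SVP; lower means further towards the negative; at 1.0 kcal/mol or less apart, two reaction energies are too close to call; a reaction energy is, for both members, the difference between the separate, relaxed molecules of the two sides, left-hand side subtracted from right-hand side. The reaction energies at B3LYP-D3(BJ)/def2-SVP are -31.2 kcal/mol (the bromo member) and -32.8 kcal/mol (the trifluoromethyl member): a difference of 1.6 kcal/mol, and the trifluoromethyl member lies lower. At ωB97M-V/def2-TZVP, -30.8 kcal/mol is computed as the reaction energy of the bromo member, -32.2 kcal/mol as that of the trifluoromethyl member: the trifluoromethyl member is lower in reaction energy by 1.4 kcal/mol. The trifluoromethyl member's reaction energy less the bromo member's equals the energy of an exchange on paper, in which the trifluoromethyl member's reaction runs forwards and the bromo member's backwards. On going from B3LYP-D3(BJ)/def2-SVP to ωB97M-V/def2-TZVP the reaction energy of the bromo member shifts by +0.4 kcal/mol, the one of the trifluoromethyl member by +0.6 kcal/mol; that takes the difference from -1.6 kcal/mol to -1.4 kcal/mol: a change of 0.2 kcal/mol. In this class, where 1,499 pairs of 1,358 reactions are counted, a pair's difference changes by a median of 0.5 kcal/mol, against 1.3 kcal/mol for a reaction energy alone, both as sizes; in eight pairs out of ten the change is 1.3 kcal/mol or less; for the 1,075 pairs that can be ranked at B3LYP-D3(BJ)/def2-SVP, the ranking at ωB97M-V/def2-TZVP is the same in 960, reversed in 2 and too close to call in 113; this pair is one of the pairs counted for the class. On a further pair from this class, carry the difference at B3LYP-D3(BJ)/def2-SVP over unchanged; eight times out of ten the difference at ωB97M-V/def2-TZVP lies within 1.3 kcal/mol of that; in 960 of the 1,075 ranked pairs the lower member stays the same; for a single reaction energy the median shift is 1.3 kcal/mol: at least twice a difference's 0.5 kcal/mol; what is measured is the change of level, not the error of either level. Held against that rule, this pair's difference changes by 0.2 kcal/mol, within the rule's 1.3 kcal/mol; the trifluoromethyl member stays the lower member, at B3LYP-D3(BJ)/def2-SVP and at ωB97M-V/def2-TZVP.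

How often such an estimate holds was counted on some computed cases of the class; for further cases it may hold less often.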